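Let us put the step on the board: `C/[C:8](N)=[CH:9]\[O:1]N.[H][H]>>C[C:8](N)([O:1]N)[CH3:9]`. The forecaster thought that one pass would have to do a great deal here, with two halves that would have no natural coupling.

Let us read the drawing slowly. C8 carries a methyl group and an amino group, and C9 carries the oxygen of the aminooxy group. Three bonds form, C8-O1, C9-Ha and C9-Hb, and two break, Ha-Hb and C9-O1, so the aminooxy group moves across to C8 while both hydrogens land on C9.

The forecaster reasoned that a direct four-center addition of hydrogen to a double bond would already be very costly. It thought that the strength of Ha-Hb and the poor overlap in that arrangement would carry the cost. It expected any help from the amino group to fall short of paying for the cleavage of the hydrogen molecule, and that cleavage should fix the height of the barrier. A migrating oxygen should bridge the two carbons and should sit beyond a normal single bond from both. The hydrogen molecule would have to stretch before C9 could accept it, so C9-Ha should be longer than a finished bond. The forecaster judged that bond making and bond breaking would stand at a comparable stage. It concluded that the transition state would sit between the two ends of the path.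

Now we turn to the calculation. Names help here: partner A is `C/[C:8](N)=[CH:9]\[O:1]N`, which bears O1, C8 and C9, and partner B is `[H][H]`, which bears Hb and Ha. The path runs in one stage, and the saddle point carries a single imaginary frequency of 516i cm-1.

We begin with the oxygen's new bond. The calculation has C8-O1 at 1.46 Å at the product end of the path and C8-O1 at 1.56 Å at the transition state. The forecast of 2.05 Å for C8-O1 came out 0.49 Å too long. The old bond to that oxygen shows C9-O1 at 1.37 Å at the reactant end of the path and C9-O1 at 1.96 Å at the transition state. On the carbon receiving the hydrogens we note C9-Ha at 1.10 Å at the product end of the path and C9-Ha at 1.62 Å at the transition state. The forecast of 1.48 Å for C9-Ha came out 0.14 Å too short. C9-Hb at the transition state, 2.10 Å, is longer than C9-Ha, 1.62 Å. The hydrogen molecule has Ha-Hb at 0.76 Å at the reactant end of the path and Ha-Hb at 0.81 Å at the transition state.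

How far has each bond come? We need a yardstick, and here by bond order is meant the Wiberg bond order in the IAO basis, by charge the IAO charge. On the oxygen's side, C8-O1 stands at 79% of its change in bond order at the transition state, and C9-O1 stands at 67% of its change in bond order. On the hydrogen side, C9-Ha stands at 24% of its change in bond order, C9-Hb stands at 20% of its change in bond order, and Ha-Hb stands at 24% of its change in bond order. On average the several forming and breaking bonds stand at 43% of their change in bond order, and the saddle point has a synchronicity of 0.65 at the transition state. The blind forecast that the transition state would be central holds: this is a central transition state.

The sequence along the path comes next. Along the path C9-Ha lags behind C8-O1, and along the path Ha-Hb lags behind C9-O1. Along the path Ha-Hb and C9-Hb change together. What moves at the saddle point? C9-Hb makes up 51% of the stretching of the several forming and breaking bonds in the imaginary mode, and C9-Ha makes up 42% of the stretching of the several forming and breaking bonds in the imaginary mode. C8-O1 makes up 0% of the stretching of the several forming and breaking bonds in the imaginary mode.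

Charge shifts too. At C9 we note a charge of -0.07 e on C9 at the reactant end of the path and a charge of -0.32 e on C9 at the transition state. At C8 we note a charge of 0.11 e on C8 at the reactant end of the path and a charge of 0.29 e on C8 at the transition state. Between the partners, partner B has given up 0.04 e of charge at the transition state, and partner A has taken up 0.04 e of charge at the transition state.

How high is the top of this path? Unless something else is named, an energy here is an electronic energy at B3LYP-D3(BJ)/def2-SVP in the gas phase, and a barrier is counted from the separated molecules. The frontier orbitals offer one comparison: the gap from the HOMO of partner A to the LUMO of partner B, 7.3 eV, is smaller than the gap from the HOMO of partner B to the LUMO of partner A, 12.4 eV. The cost of shape goes on the board next: 76.0 kcal/mol of electronic energy to distort partner A into its transition-state shape at B3LYP-D3(BJ)/def2-SVP in the gas phase. Beside it stands 0.8 kcal/mol of electronic energy to distort partner B into its transition-state shape at B3LYP-D3(BJ)/def2-SVP in the gas phase. Then comes an electronic interaction energy of -2.9 kcal/mol between the two distorted partners at the transition state at B3LYP-D3(BJ)/def2-SVP in the gas phase. The guess that cleaving the hydrogen molecule would fix the height of the barrier does not hold at this level: nearly all the cost lies in distorting partner A. The climb comes out as a 73.8 kcal/mol barrier in electronic energy above the separated molecules at B3LYP-D3(BJ)/def2-SVP in the gas phase. The blind forecast of 76.0 kcal/mol for the barrier in electronic energy above the separated molecules at B3LYP-D3(BJ)/def2-SVP in the gas phase came out 2.2 kcal/mol too high.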